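Which bonds change in `C[N+:6](=[CH2:1])[CH2-:8].CN(C)[CH:3]=[CH2:5]>>CN(C)[C@@H:3]1[CH2:8][N:6](C)[CH2:1][CH2:5]1`, and how high is the barrier of this step?

In the ylide `C[N+:6](=[CH2:1])[CH2-:8]`, a methyl group sits on N6, and N6 stands between the two reacting carbons: C1, a methylene end joined to N6 by a double bond, and C8, a methylene end joined to N6 by a single bond. N6 bears the formal positive charge and C8 the formal negative charge, so the three atoms C1, N6 and C8 make up an azomethine ylide. In the enamine `CN(C)[CH:3]=[CH2:5]`, a dimethylamino group sits on C3, which also carries one hydrogen, and C5 is the methylene end, joined to C3 by a double bond. The nitrogen of the dimethylamino group keeps its two methyl groups and its bond to C3 through the step, and the methyl group on N6 stays where it is.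

Each molecule thus offers two ends, C1 and C8 on the ylide, C3 and C5 on the enamine. Which end meets which can be read off the product, `CN(C)[C@@H:3]1[CH2:8][N:6](C)[CH2:1][CH2:5]1`. There C1 is bonded to C5 and C8 to C3, and the ring as drawn runs N6, C1, C5, C3, C8 and back to N6: five ring atoms, one of them nitrogen. C8, the carbon with the formal negative charge, has met the carbon that bears the dimethylamino group, and C3 is a stereocentre in the product as drawn. C1 has met the methylene end of the enamine.

Two bonds form, C1-C5 and C8-C3. C1-N6 drops to a single bond, and C5-C3 drops to a single bond. The formal charges on N6 and C8 are gone in the product, where N6 is a neutral amine nitrogen. At the saddle point the reacting atoms form a ring of five atoms, and the shape there is exo.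

Energies are electronic, at B3LYP-D3(BJ)/def2-SVP; the barrier is counted from the complex of the two partners; each number in a solvent rests on single points at the gas-phase geometries and is set against the gas phase; 0.5 kcal/mol or less counts as about the same. For this ring closure the calculation gives a barrier of 8.6 kcal/mol in the gas phase. The conductor-like model raises the barrier by 0.3 kcal/mol in acetonitrile and raises it by 0.2 kcal/mol in toluene: both count as about the same as in the gas phase. SMD lowers the barrier by 0.1 kcal/mol in acetonitrile and lowers it by 0.1 kcal/mol in toluene: both count as about the same as in the gas phase. For each solvent the two continuum models, the conductor-like one and SMD, give barriers within 0.5 kcal/mol of each other. Charges are IAO charges. The labelled atoms are C1, N6 and C8 of the ylide and C3 and C5 of the enamine; at them C1-C5 and C8-C3 form, and C1-N6 and C5-C3 each drop to a single bond. At the transition state the labelled atoms bear 0.25 e less charge, signs aside, than at the reactant end of the path. Take 100 steps computed alike whose labelled atoms bear over 0.10 e less charge, signs aside, at the transition state: acetonitrile in the conductor-like model lowers the barrier in 31 of them, leaves it about the same in 38 and raises it in 31; this step is among the 38 with about the same barrier; in SMD acetonitrile leaves this step's barrier about the same.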